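A: What has to change in `CCO[C@@:7](C)([CH2:3][CH:8]=[CH2:2])[CH:1]=[CH2:5]>>CCO/[C:7](C)=[CH:1]\[CH2:5][CH2:2][CH:8]=[CH2:3]`, and how far does the barrier of that step move between two kinds of calculation?

B: The bond C2-C5 has to be made and the bond C3-C7 has to be broken. The step drawn here, read from left to right, is a Cope rearrangement. Now take the reactant atom by atom. Its centre is C7, a carbon with four different substituents: an ethoxy group bound through oxygen, a methyl group, the vinyl group C1-C5 and the allyl group that starts at C3. C7 is therefore a stereocentre, and the drawing gives it one definite configuration. C1 bears one hydrogen and is joined by a double bond to C5, a methylene end. C3 is a methylene group bound to C7 and C8; C8 bears one hydrogen and carries C2, a second methylene end, through a double bond. Read along the chain, C5, C1, C7, C3, C8 and C2 are six carbons in a row with a double bond at each end, so the reactant is an open-chain diene.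

The two ends of that row, C2 and C5, are the atoms that meet in the new bond, and the row is cut in its middle at C3-C7. C8-C3 rises to a double bond, C7-C1 rises to a double bond, C2-C8 drops to a single bond and C1-C5 drops to a single bond. At the saddle point the reacting atoms form a ring of six atoms, in a chair shape.

In the product, C2 and C5 are methylene groups joined to each other, and C3 is a methylene end double-bonded to C8. C7 is a stereocentre no more: it bears the ethoxy and methyl groups and a double bond to C1, with the ethoxy group and C5 drawn on the same side of that double bond.

Counted from the reactant at its lowest located minimum: electronic energies, gas phase, geometries from B3LYP-D3(BJ)/def2-SVP throughout. -3.1 kcal/mol: by so much this step's barrier moves from B3LYP/def2-SVP, 33.4 kcal/mol, to B3LYP-D3(BJ)/def2-SVP, 30.3 kcal/mol. Of its class 506 steps are computed alike: for them that move has a median of -2.6 kcal/mol, and eight of ten lie between -5.0 kcal/mol and -1.6 kcal/mol: this step lies inside that span. The barrier at B3LYP/def2-SVP with the class's median added came within 2.4 kcal/mol of the barrier at B3LYP-D3(BJ)/def2-SVP in eight of ten or more of these steps: allow for as much on a next step of the class. Tried on this step: 30.8 kcal/mol expected, 30.3 kcal/mol found at B3LYP-D3(BJ)/def2-SVP: off by 0.5 kcal/mol, inside the allowance.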